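`C[B:5](C)[C@H:1]1[CH:9]=[CH:2][CH:8]=[C:6]1C1CC1>>C[B:5](C)[C@@H:9]1[CH:1]=[C:6](C2CC2)[CH:8]=[CH:2]1`

`C[B:5](C)[C@H:1]1[CH:9]=[CH:2][CH:8]=[C:6]1CC#N>>C[B:5](C)[C@@H:9]1[CH:1]=[C:6](CC#N)[CH:8]=[CH:2]1`

One class holds both reactions shown: taken from left to right as drawn, either one is a [1,5]-sigmatropic shift of a boryl group around a cyclopentadiene ring.

One group separates the two structures: C6 carries a cyclopropyl group in the cyclopropyl member and a cyanomethyl group in the cyanomethyl member. On the left-hand side of each reaction stands a five-membered ring whose saturated carbon, C1, bears a hydrogen and a dimethylboryl group attached through B5. On the right-hand side the dimethylboryl group stands on C9, and C9 is the saturated ring carbon. For both members the right-hand side has a new bond B5-C9, and B5-C1 is lost. C1-C6 rises to a double bond, and C2-C8 rises to a double bond. C9-C2 drops to a single bond, and C8-C6 drops to a single bond. The varied group stands on C6, an end of both C1-C6 and C8-C6, so it is on an atom whose two ring bonds change. On the left-hand side C6 is the ring neighbour of C1, the carbon of the lost bond to boron. On the right-hand side C1 stands between C6 and C9, the carbon of the new bond to boron, so the varied group is attached one ring atom away from C9.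

Reaction energies are ranked with their signs, the more negative being the lower, and not ranked at 1.0 kcal/mol or less apart; structures are not part of the comparison: reactants and products are those optimised at B3LYP-D3(BJ)/def2-SVP for both levels; both reaction energies are defined alike: the difference between the reactant and the product, each at its lowest located minimum, with the left-hand side subtracted; the four reaction energies are electronic energies, computed for the gas phase.

The cyclopropyl member's reaction energy at M06-2X/def2-TZVP amounts to 0.7 kcal/mol, the cyanomethyl member's to 1.8 kcal/mol; the cyclopropyl member's reaction energy is the lower of the two, by 1.1 kcal/mol.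

The cyclopropyl member has a reaction energy of 0.7 kcal/mol at ωB97M-V/def2-TZVP, the cyanomethyl member one of 1.6 kcal/mol: too close to call, the difference being 0.9 kcal/mol.

Run the cyanomethyl member's reaction forwards and the cyclopropyl member's backwards, on paper: the energy of that exchange is the cyanomethyl member's reaction energy less the cyclopropyl member's.

From M06-2X/def2-TZVP to ωB97M-V/def2-TZVP, 0.0 kcal/mol is the shift of the cyclopropyl member's reaction energy and -0.2 kcal/mol that of the cyanomethyl member's: the difference goes from +1.1 kcal/mol to +0.9 kcal/mol, a change of 0.2 kcal/mol.

From 53 reactions of this class 71 pairs were formed and counted: this change of level shifts a reaction energy by 0.1 kcal/mol and the difference within a pair by 0.2 kcal/mol, median sizes; in eight pairs out of ten the difference changes by at most 0.3 kcal/mol; a lower member is named at M06-2X/def2-TZVP in 40 pairs; at ωB97M-V/def2-TZVP that member stays lower in 31, gives way in none, and the call is too close in 9; this pair is part of that count.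

For one more pair from the class, estimate the difference at ωB97M-V/def2-TZVP by the one at M06-2X/def2-TZVP; eight times out of ten the two lie within 0.3 kcal/mol; the ranking is kept in 31 of 40 ranked pairs; in this class one reaction energy alone shifts no more than a difference changes: 0.1 kcal/mol against 0.2 kcal/mol in the median; agreement between the two settings is counted; the accuracy of either level is a separate matter.

In this pair the difference changes by 0.2 kcal/mol, within the rule's 0.3 kcal/mol; at M06-2X/def2-TZVP the lower reaction energy belongs to the cyclopropyl member; at ωB97M-V/def2-TZVP the call is too close.

How often such an estimate holds was counted on some computed cases of the class; for further cases it may hold less often.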